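What can you say about this barrier before anything is computed for this molecule? Start with the drawings, because they cost you nothing.

One partner is `[CH-]=[NH2+]`, a two-atom skeleton whose carbon carries a formal negative charge and whose nitrogen carries a formal positive one. The other is `C/C=C(/C)CC`, a branched hydrocarbon with one double bond. With labels on the reacting atoms the whole change reads `[CH-:2]=[NH2+:9].C/C=C(/C)[CH2:1]C>>C/C=C(/C)[CH:1](C)[CH2:2][NH2:9]`. Where does the small partner go in? Look at the product `C/C=C(/C)[CH:1](C)[CH2:2][NH2:9]`. The atom C2 now sits between C1 and H1. So C1-H1 breaks. In its place C2-C1 forms and C2-H1 forms. The double bond of the hydrocarbon is drawn the same on both sides of the arrow. Three of the named atoms, C1, C2 and H1, make up the ring at the saddle point, and N9 stands outside it.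

Now you need company for this case. What makes a set of reactions one class here, and over which reactions are its numbers counted?

The class is defined by the bonds that form, break and change their bond order (C2-H1 and C2-C1 form, C1-H1 breaks, and C2-N9 changes its bond order), by two reactant molecules and by the RGD1 data set, computed anew at B3LYP-D3(BJ)/def2-SVP; nothing else is shared by rule. The numbers of the class are counted over 36 of the reactions of this class from the RGD1 data set that we have computed anew, each with a path of our own that joins its two ends.

Before the energies, fix the convention: the level is ωB97M-V/def2-TZVP//B3LYP-D3(BJ)/def2-SVP in the gas phase and the energies are given in electronic energy, unless something else is named; a barrier is counted from the complex of the two partners. How high do the barriers of this set lie? The anchor is a median barrier of the class of 29.7 kcal/mol in electronic energy above the complex of the two partners. Keep in mind what that number is: a median over other molecules, and a statement about them.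

How do you get from there to a figure for your own case, and how good was it? In the event, the class card's estimate of 29.8 kcal/mol for the barrier in electronic energy above the complex of the two partners at ωB97M-V/def2-TZVP//B3LYP-D3(BJ)/def2-SVP in the gas phase, made without this reaction, came out 3.2 kcal/mol too high. How wide is the usual miss of such a figure? The count over the set gives a mean absolute error of 5.3 kcal/mol for the card's own estimate of the barrier in electronic energy (the median of the other members), each member left out in turn.

Only now turn to the molecule itself. The climb to its saddle point comes out as a 26.6 kcal/mol barrier in electronic energy above the complex of the two partners at ωB97M-V/def2-TZVP//B3LYP-D3(BJ)/def2-SVP in the gas phase. And what lies on the other side? The path ends with a reaction energy of -48.8 kcal/mol in electronic energy between the minima at the two ends of the path at ωB97M-V/def2-TZVP//B3LYP-D3(BJ)/def2-SVP in the gas phase, and beside it you can set a median reaction energy of the class of -51.1 kcal/mol in electronic energy.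

The geometry remains. What do the saddle points of the set look like along the three bonds? For the two bonds to hydrogen there is a median C2-H1 length of 1.22 Å at the transition states of the class and a median C1-H1 length of 1.45 Å. The carbon-carbon contact spans a range, from a 10th-percentile C2-C1 length of 2.20 Å to a 90th-percentile C2-C1 length of 2.43 Å.

Can lengths be estimated the same way? For the new bond to hydrogen, the class card's estimate of 1.22 Å for C2-H1 at the transition state, made without this reaction, came out 0.02 Å too short. For the old one, the class card's estimate of 1.45 Å for C1-H1 at the transition state, made without this reaction, came out 0.02 Å too short. For the carbon-carbon bond, the class card's estimate of 2.29 Å for C2-C1 at the transition state, made without this reaction, came out 0.20 Å too short. The optimised saddle point of this reaction itself has C2-H1 at 1.24 Å and C2-C1 at 2.49 Å and C1-H1 at 1.47 Å at the transition state.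

How far has the change come at that point? To speak of progress you need a yardstick: the bond orders are of Wiberg's kind, in the IAO basis, at B3LYP-D3(BJ)/def2-SVP. By that yardstick, C2-H1 is further along than C2-C1 at the transition state, and C1-H1 is further along than C2-C1 at the transition state. As for the place of the saddle point along the path, this is a central transition state.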